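What happens to the oxygen transfer to this alkene when the isopropyl group of the peracid is replaced by a pentafluorophenyl group?

Begin with what the drawing shows: `C[C:5](CO)=[CH2:9].Fc1c(F)c(F)c([C:2](=[O:6])[O:10][OH:7])c(F)c1F>>C[C@:5]1(CO)[CH2:9][O:7]1.Fc1c(F)c(F)c([C:2]([OH:6])=[O:10])c(F)c1F`. C5 carries a methyl group and a hydroxymethyl group, and C9 is a methylene end. In the peracid, C2 is bonded to O6 and O10, and O10 is bonded to O7, which carries H7. The bonds C9-O7, C5-O7 and H7-O6 form, while O7-H7 and O7-O10 break. The group that varies sits on C2, next to O6 and O10. The other member has the isopropyl peracid `CC(C)C(=O)OO`, with the same alkene.

What would one expect from the structures? The forecaster reasoned that O10 would take on negative charge as the carboxylate fragment left. It reasoned that the five fluorines would stabilise that charge, make O7 more electrophilic and weaken O7-O10. The forecaster expected the isopropyl group to push density toward the carbonyl and to make the carboxylate a worse leaving group. The forecaster concluded that the pentafluorophenyl member would have the lower barrier, and it guessed a size for the gap.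

The setting, unless another is named: electronic energy, ωB97M-V/def2-TZVP//B3LYP-D3(BJ)/def2-SVP, the gas phase, with a barrier measured from the separated molecules. The blind forecast that the pentafluorophenyl member would have the lower barrier holds: the barrier in electronic energy above the separated molecules at ωB97M-V/def2-TZVP//B3LYP-D3(BJ)/def2-SVP in the gas phase for the isopropyl member, 20.1 kcal/mol, is higher than that for the pentafluorophenyl member, 16.0 kcal/mol. Between the two peracids, the barrier in electronic energy above the separated molecules at ωB97M-V/def2-TZVP//B3LYP-D3(BJ)/def2-SVP in the gas phase of the pentafluorophenyl member lies 4.1 kcal/mol below that of the isopropyl member. Concerning the size of that gap, the blind forecast of 3.5 kcal/mol for the gap by which the pentafluorophenyl member would lie below the other, both barriers taken in electronic energy above the separated molecules at ωB97M-V/def2-TZVP//B3LYP-D3(BJ)/def2-SVP in the gas phase, came out 0.6 kcal/mol too small, which counts as a hit.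

What differs at the transition state? By bond order is meant the Wiberg bond order in the IAO basis, by charge the IAO charge, at B3LYP-D3(BJ)/def2-SVP. The transition state is early in both members. Start at O7-O10, the bond that ends on an oxygen of C2: O7-O10 at the transition state of the pentafluorophenyl member, 1.81 Å, is shorter than that bond at the transition state of the isopropyl member, 1.85 Å. Then comes H7-O6, at the other oxygen on C2, where H7-O6 at the transition state of the pentafluorophenyl member, 1.69 Å, is longer than that bond at the transition state of the isopropyl member, 1.61 Å. Over at the alkene, C9-O7 at the transition state of the pentafluorophenyl member, 2.07 Å, is longer than that bond at the transition state of the isopropyl member, 2.02 Å, and C5-O7 at the transition state of the isopropyl member, 2.22 Å, is shorter than that bond at the transition state of the pentafluorophenyl member, 2.27 Å. Within each member, O7-O10 is further along than H7-O6 at the transition state of the pentafluorophenyl member, and O7-O10 is further along than H7-O6 at the transition state of the isopropyl member. At O6, the atom receiving H7, the charge on O6 at the transition state of the isopropyl member, -0.52 e, is more negative than that at the transition state of the pentafluorophenyl member, -0.48 e. The two members are about the same in the O7-H7 distance, the charge on C9, the charge on C5, the charge on O7 and the charge on H7, all at the transition state. At the end of the step, the reaction energy in electronic energy between the separate, relaxed molecules of the two sides at ωB97M-V/def2-TZVP//B3LYP-D3(BJ)/def2-SVP in the gas phase for the pentafluorophenyl member, -54.8 kcal/mol, is lower than that for the isopropyl member, -53.0 kcal/mol.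

And the H7-O6 distance at the transition state, how does it go with the barrier?

In this pair the lower barrier in electronic energy above the separated molecules at ωB97M-V/def2-TZVP//B3LYP-D3(BJ)/def2-SVP in the gas phase goes with the longer H7-O6 distance at the transition state.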